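`Nc1nc2ccccc2cc1C[CH2:6][C:2](=O)[N:9]1[CH2:7][C@@H:3]([CH2:4]c2ccccc2)[CH2:1][CH2:5][CH2:8]1`

The aminoquinoline, the chain through C6 and the carbonyl C2 stay the same on both sides of this step: `Nc1nc2ccccc2cc1C[CH2:6][C:2](=O)[N:9]1[CH2:7][C@@H:3]([CH2:4]c2ccccc2)[CH2:1][CH2:5][CH2:8]1`. No bond forms or breaks: this is a piperidine ring leaving its chair. The moving atoms run C8-C5-C1-C3-C7 and back to N9, the ring nitrogen, which carries the carbonyl C2 as an amide, while C3 carries C4, the methylene of a benzyl group. The phenyl ring on C4 and the quinoline at the end of the chain lie outside the moving part. The origin of both energies and geometries is a neural network potential, OrbMol v2. Which way does C4 point in the starting chair? What shape does the ring reach? How deep does its pucker go, and does the amide at C2-N9 stay in plane at the transition state? What energy does the passage take? The chair is the one in which C4 on C3 is equatorial. From the chair the ring moves to a twist-boat. The total pucker of the ring moves from 0.56 Å through 0.60 Å in the transition state to 0.76 Å. At the transition state the twist about C2-N9 (zero when flat) comes to about 5°. Counting starts at the first minimum, with gas-phase electronic energy. The path from the chair begins with a climb of 8.7 kcal/mol to the saddle point. One initial conformer stands behind the barrier. Counted from the start, the final form is 4.2 kcal/mol higher. The potential aims to copy ωB97M-V in def2-TZVPD. The twist-boat then faces a barrier of 4.5 kcal/mol for the way back. The step stops short of the opposite chair, which was left out.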